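Look at what sits on the reacting atoms of this step: `COC(=O)c1ccc([C@@H:6]2[CH:4]=[CH:7][CH2:5][S@:8](=O)[O:3]2)cc1>>COC(=O)c1ccc(/[CH:6]=[CH:4]\[CH:7]=[CH2:5])cc1.O=[S:8]=[O:3]`. The step drawn here, read from left to right, is a retro-hetero-Diels-Alder loss of sulfur dioxide from a sultine to a diene.

Now read the reactant with me. Which atoms make up its ring? Six, as drawn: C6, C4, C7, C5, S8 and O3. What does C6 carry? One hydrogen and a benzene ring, and that benzene ring holds a methyl ester group para to C6. Within the ring, C6 is bonded to O3 on one side and to C4 on the other. Next door, C4 and C7 share the ring's carbon-carbon double bond, and each of them bears one hydrogen. C5 is a methylene group between C7 and S8. And S8? It holds C5, O3 and a second oxygen, drawn double-bonded and without a label, and that oxygen stays on S8 unchanged through the step. C6 and S8 are both drawn as stereocentres.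

Which bonds have to go? Two bonds break: C5-S8 and C6-O3. These are the two links between the sulfur unit and the four-carbon chain, so the ring opens at both. What becomes of the bonds that remain? C5-C7 rises to a double bond, C4-C6 rises to a double bond, and C7-C4 drops to a single bond. O3-S8 rises to a double bond, which gives sulfur dioxide. The benzene ring stays on C6, drawn cis to C7 across C4-C6, and C5 is now the methylene end of the diene. At the saddle point the reacting atoms form a ring of six atoms, and the shape is exo.

Gas phase, electronic energies, barriers from the reactant at its lowest located minimum; the geometries come from B3LYP-D3(BJ)/def2-SVP. The barrier of this step: 27.0 kcal/mol at M06-2X/def2-TZVP; 27.1 kcal/mol at ωB97M-V/def2-TZVP; the move, +0.1 kcal/mol. In its class, 82 steps computed alike, the same change comes to -0.1 kcal/mol in the median and to between -0.9 kcal/mol and +0.4 kcal/mol in eight of ten: this step lies inside that span. The class's median move, -0.1 kcal/mol, is small: what counts on a next step of this class computed alike is the allowance: the barrier at M06-2X/def2-TZVP with the median added came within 0.8 kcal/mol of the barrier at ωB97M-V/def2-TZVP in eight of ten or more of these steps. On this step itself 27.0 kcal/mol with the median added gives 26.9 kcal/mol, 0.2 kcal/mol from the 27.1 kcal/mol at ωB97M-V/def2-TZVP: within that allowance; without the median added the miss is 0.1 kcal/mol; this step is itself among the 82 steps counted.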